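Note to self, starting from the drawing: `CCC[CH2:6][OH:9].COCC[CH:2]=[O:8]>>CCC[CH:6]=[O:9].COCC[CH2:2][OH:8]`. C6 bears a propyl chain, the oxygen O9 and the hydrogen H6, and H9 is bonded to O9. C2 is the aldehyde carbon: it has a double bond to O8, one hydrogen of its own, and a chain of two methylene groups that ends in a methoxy group. Comparing the two sides, H6 leaves C6 for C2, and H9 leaves O9 for O8. H6-C2 and H9-O8 form. H6-C6 and O9-H9 break. C6-O9 rises to a double bond, and C2-O8 drops to a single bond.

The step drawn here, read from left to right, is an uncatalysed transfer of two hydrogens from an alcohol to a carbonyl group.

The saddle point and the minima on both sides were optimised at B3LYP-D3(BJ)/def2-SVP, and every other level here is a single point on those geometries. Two things are open for me. How high is the barrier, and how much does that number differ from level to level? And how much does the reaction energy differ?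

For a start, unless something else is named, barriers are counted from the separated molecules and given in electronic energy, in the gas phase, at B3LYP-D3(BJ)/def2-SVP. On the step itself, the calculation finds a 17.2 kcal/mol barrier above the separated molecules, in electronic energy at B3LYP-D3(BJ)/def2-SVP in the gas phase. Across the two sides the step has a reaction energy that comes to -4.2 kcal/mol between the separate, relaxed molecules of the two sides, in electronic energy at B3LYP-D3(BJ)/def2-SVP in the gas phase.

What does M06-2X/6-31G(d) give for the same step? On those geometries the step comes out with a 23.6 kcal/mol barrier above the separated molecules, in electronic energy at M06-2X/6-31G(d)//B3LYP-D3(BJ)/def2-SVP in the gas phase. Set against the starting number, from B3LYP-D3(BJ)/def2-SVP to M06-2X/6-31G(d)//B3LYP-D3(BJ)/def2-SVP the barrier, counted from the separated molecules, rises by 6.4 kcal/mol; both barriers are in electronic energy in the gas phase. For the two sides the step has a reaction energy that comes to -3.8 kcal/mol between the separate, relaxed molecules of the two sides, in electronic energy at M06-2X/6-31G(d)//B3LYP-D3(BJ)/def2-SVP in the gas phase.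

Now the other basis set with that name: what about M06-2X/6-311+G(d,p)? Here the step carries a 24.9 kcal/mol barrier above the separated molecules, in electronic energy at M06-2X/6-311+G(d,p)//B3LYP-D3(BJ)/def2-SVP in the gas phase. Again against the starting number, from B3LYP-D3(BJ)/def2-SVP to M06-2X/6-311+G(d,p)//B3LYP-D3(BJ)/def2-SVP the barrier, counted from the separated molecules, rises by 7.7 kcal/mol; both barriers are in electronic energy in the gas phase. The two sides come with a reaction energy that comes to -3.4 kcal/mol between the separate, relaxed molecules of the two sides, in electronic energy at M06-2X/6-311+G(d,p)//B3LYP-D3(BJ)/def2-SVP in the gas phase.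

Last pair of single points, and what does PBE0-D3(BJ)/def2-SVP give? This one returns a 15.1 kcal/mol barrier above the separated molecules, in electronic energy at PBE0-D3(BJ)/def2-SVP//B3LYP-D3(BJ)/def2-SVP in the gas phase. For the record in my notes, from B3LYP-D3(BJ)/def2-SVP to PBE0-D3(BJ)/def2-SVP//B3LYP-D3(BJ)/def2-SVP the barrier, counted from the separated molecules, falls by 2.1 kcal/mol; both barriers are in electronic energy in the gas phase. Its entry for the two sides is a reaction energy that comes to -4.2 kcal/mol between the separate, relaxed molecules of the two sides, in electronic energy at PBE0-D3(BJ)/def2-SVP//B3LYP-D3(BJ)/def2-SVP in the gas phase.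

And PBE0-D3(BJ)/def2-TZVP? The saddle point stands at a 19.0 kcal/mol barrier above the separated molecules, in electronic energy at PBE0-D3(BJ)/def2-TZVP//B3LYP-D3(BJ)/def2-SVP in the gas phase. Once more against the starting number, from B3LYP-D3(BJ)/def2-SVP to PBE0-D3(BJ)/def2-TZVP//B3LYP-D3(BJ)/def2-SVP the barrier, counted from the separated molecules, rises by 1.8 kcal/mol; both barriers are in electronic energy in the gas phase. The two sides close the list with a reaction energy that comes to -3.1 kcal/mol between the separate, relaxed molecules of the two sides, in electronic energy at PBE0-D3(BJ)/def2-TZVP//B3LYP-D3(BJ)/def2-SVP in the gas phase.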